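`CC(C)(C)/[C:7](=[CH:9]/[C:1](C)=[N:5]/C)[CH3:8]`

A tert-butyl group sits on C7, a methyl group on C1 and another on N5 in the reaction `CC(C)(C)/[C:7](=[CH:9]/[C:1](C)=[N:5]/C)[CH3:8]>>CC(C)(C)[C:7](/[CH:9]=[C:1](/C)[NH:5]C)=[CH2:8]`. As drawn, from left to right, this step is a [1,5] sigmatropic shift of hydrogen from a methyl group, cis to the imine carbon and facing the lone pair of nitrogen, to the nitrogen of a 1-azadiene, giving a dienamine. The reactant is an open chain of five heavy atoms, C8, C7, C9, C1 and N5, with a double bond between C7 and C9 and another between C1 and N5. C8 is the methyl carbon on C7 and bears H8 with two further hydrogens, C9 bears a single hydrogen, and N5 bears no hydrogen. The H8-C8 bond breaks and the H8-N5 bond forms in the same step. C8-C7 rises to a double bond and C9-C1 rises to a double bond. C7-C9 drops to a single bond and C1-N5 drops to a single bond. In the product N5 bears the former H8, its methyl group and C1, and C8 is a methylene end bearing two hydrogens. The geometries come from B3LYP-D3(BJ)/def2-SVP; the barriers, electronic energies in the gas phase, count from the reactant at its lowest located minimum. Between M06-2X/def2-TZVP and ωB97M-V/def2-TZVP this step's barrier moves by +0.5 kcal/mol: from 26.3 kcal/mol to 26.8 kcal/mol. Computed alike, 193 steps of its class show a median move of +0.5 kcal/mol; eight of ten are found in the span from +0.2 kcal/mol to +0.8 kcal/mol: this step lies inside that span. The ωB97M-V/def2-TZVP barrier of a next step computed alike is estimated from its M06-2X/def2-TZVP barrier by adding the class's median, and 0.3 kcal/mol is the allowance: the sum lay that near in eight of ten or more of the steps counted. By themselves this step's two barriers differ by 0.5 kcal/mol; once the median is added the distance is 0.0 kcal/mol (the sum: 26.8 kcal/mol): within the allowance. This step belongs to the 193 steps counted.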